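Which atoms make up the ring in which the bonds change? Before trusting anything else, read them off the step as drawn: `C[Si](C)(C)O/[CH:8]=[CH:5]/[CH2:9][O:1][C:3](C)=[NH:7]>>C[Si](C)(C)O[C@H:8]([NH:7][C:3](C)=[O:1])[CH:5]=[CH2:9]`. In the reactant an open chain runs N7, C3, O1, C9, C5, C8, and its two ends are N7 and C8. The methyl group stands on C3 and the silyloxy group on C8. What must happen between these atoms? N7-C8 forms and O1-C9 breaks. In the drawn product C3-O1 rises to a double bond, C9-C5 rises to a double bond, N7-C3 drops to a single bond and C5-C8 drops to a single bond. At the saddle point the six atoms form a ring, and its shape is a chair. The step drawn here, read from left to right, is a [3,3]-sigmatropic rearrangement of an allylic imidate to an amide (the Overman type).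

Where do these structures come from? The saddle point and the minima on both sides were optimised at B3LYP-D3(BJ)/def2-SVP in gas phase, and every other level is a single point on them. A barrier is always a barrier at some level, and that leaves two questions open. What does each level give on the same structures, and how far apart do those values lie?

Here the level is B3LYP-D3(BJ)/def2-SVP in the gas phase, energies are told in electronic energy and a barrier is measured from the reactant at its lowest located minimum, save where something else is named. What does it cost to reach the saddle point? The calculation gives a barrier of 28.8 kcal/mol in electronic energy above the reactant at its lowest located minimum at B3LYP-D3(BJ)/def2-SVP in the gas phase. Now take the basis set called by the older name. A single point yields a barrier of 32.2 kcal/mol in electronic energy above the reactant at its lowest located minimum at B3LYP/6-31G(d)//B3LYP-D3(BJ)/def2-SVP in the gas phase. The same basis set with the dispersion term in the level's name has a barrier of 28.9 kcal/mol in electronic energy above the reactant at its lowest located minimum at B3LYP-D3(BJ)/6-31G(d)//B3LYP-D3(BJ)/def2-SVP in the gas phase. What of a different functional on the original basis set? There the computed value is a barrier of 32.5 kcal/mol in electronic energy above the reactant at its lowest located minimum at PBE0-D3(BJ)/def2-SVP//B3LYP-D3(BJ)/def2-SVP in the gas phase. Two further levels share one functional across two basis sets. The one comes to a barrier of 35.4 kcal/mol in electronic energy above the reactant at its lowest located minimum at M06-2X/6-311+G(d,p)//B3LYP-D3(BJ)/def2-SVP in the gas phase. The other stands at a barrier of 36.6 kcal/mol in electronic energy above the reactant at its lowest located minimum at M06-2X/def2-TZVP//B3LYP-D3(BJ)/def2-SVP in the gas phase.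

And what separates the two ends of the path? The geometry's own level has a reaction energy that comes to -21.8 kcal/mol in electronic energy between the reactant and the product, each at its lowest located minimum at B3LYP-D3(BJ)/def2-SVP in the gas phase. In the same order of levels, the single points give a reaction energy that comes to -18.4 kcal/mol in electronic energy between the reactant and the product, each at its lowest located minimum at B3LYP/6-31G(d)//B3LYP-D3(BJ)/def2-SVP in the gas phase, and then a reaction energy that comes to -19.7 kcal/mol in electronic energy between the reactant and the product, each at its lowest located minimum at B3LYP-D3(BJ)/6-31G(d)//B3LYP-D3(BJ)/def2-SVP in the gas phase. Next stands a reaction energy that comes to -22.4 kcal/mol in electronic energy between the reactant and the product, each at its lowest located minimum at PBE0-D3(BJ)/def2-SVP//B3LYP-D3(BJ)/def2-SVP in the gas phase. The last pair consists of a reaction energy that comes to -19.8 kcal/mol in electronic energy between the reactant and the product, each at its lowest located minimum at M06-2X/6-311+G(d,p)//B3LYP-D3(BJ)/def2-SVP in the gas phase and a reaction energy that comes to -18.3 kcal/mol in electronic energy between the reactant and the product, each at its lowest located minimum at M06-2X/def2-TZVP//B3LYP-D3(BJ)/def2-SVP in the gas phase.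

That leaves the second question, asked of the barriers: how large is each gap, level by level? With B3LYP-D3(BJ)/def2-SVP as the reference, B3LYP/6-31G(d)//B3LYP-D3(BJ)/def2-SVP gives a barrier, counted from the reactant at its lowest located minimum, that is 3.4 kcal/mol higher, in electronic energy in the gas phase. Next, with B3LYP-D3(BJ)/def2-SVP as the reference, B3LYP-D3(BJ)/6-31G(d)//B3LYP-D3(BJ)/def2-SVP moves the barrier, counted from the reactant at its lowest located minimum, by no more than 0.1 kcal/mol, in electronic energy in the gas phase: the two values count as about the same. For the third level, with B3LYP-D3(BJ)/def2-SVP as the reference, PBE0-D3(BJ)/def2-SVP//B3LYP-D3(BJ)/def2-SVP gives a barrier, counted from the reactant at its lowest located minimum, that is 3.7 kcal/mol higher, in electronic energy in the gas phase. Then comes the pair with the shared functional. With B3LYP-D3(BJ)/def2-SVP as the reference, M06-2X/6-311+G(d,p)//B3LYP-D3(BJ)/def2-SVP gives a barrier, counted from the reactant at its lowest located minimum, that is 6.6 kcal/mol higher, in electronic energy in the gas phase. And for the remaining level, with B3LYP-D3(BJ)/def2-SVP as the reference, M06-2X/def2-TZVP//B3LYP-D3(BJ)/def2-SVP gives a barrier, counted from the reactant at its lowest located minimum, that is 7.8 kcal/mol higher, in electronic energy in the gas phase.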